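Every bond stays put here, and the fused pyridone core, its amine side chain and the benzothiophene all come through intact: `N(CCNc1cc2c([cH:5][c:1](c(=[O:7])n2C)[NH:4][C:6](=[O:9])[c:8]2[cH:3]c3ccccc3s2)cn1)(C)C`. The moving part is C6-N4, which joins the carbonyl carbon C6 to N4, and N4 carries H4 and the ring carbon C1. No bond forms or breaks: this is a rotation around the carbon-nitrogen bond in an N-aryl amide. C1 and H4 trade places: C1 is on the side of O9 at the start, H4 at the end. The neural network potential OrbMol v2 gave both energies and geometries.

The forecaster had the drawing, the kind of step and a note on the starting form, and no number to go on. It took C6-N4 for a secondary amide bond whose partial double-bond character set the barrier, and it placed that barrier a little below a simple alkyl amide's, since N4 shared its lone pair with the electron-poor pyridone ring and the thiophene ring donated into the carbonyl. It read the start as the usual trans form, almost flat, with C1 beside O9 and H4 pointing away, and it judged this form especially well stabilised by weak contacts from the ring hydrogen on C5 to O9 and from H4 to O7. In the end form it pictured H4 beside O9 and the pyridone ring pushed toward the benzothiophene near C3 and the sulfur. That push, it reasoned, forced the aryl ring out of the amide plane, cost the contact between C5 and O9 along with some conjugation, weakened the contact between H4 and O7 and left the dipoles worse aligned, so it put the end above the start. At the saddle it pictured the amide plane roughly perpendicular and N4 pyramidal, with the lone pair no longer feeding C6 and the carbonyl resonance lost, though the thiophene still conjugated with C6 and the aryl ring still took some density from N4. From this it predicted a stretched axis at the saddle.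

Now the calculation. Barriers start from the starting form, as gas-phase electronic energy. The step takes a climb of 18.4 kcal/mol to the saddle point. A single initial conformer lies behind the barrier. The guess for the barrier, 16.0 kcal/mol, turned out 2.4 kcal/mol too low. The second minimum sits 8.2 kcal/mol above the first. The forecast of 6.0 kcal/mol for the end minus the start was 2.2 kcal/mol too low. The end form then faces a return barrier of 10.2 kcal/mol.

C6-N4 comes to 1.45 Å in the transition state, against 1.36 Å at the start and 1.38 Å at the end. The guess for the axis at the saddle point, 1.43 Å, ended up 0.02 Å too short. C6-O9 measures 1.20 Å at the transition state, against 1.22 Å at the start and 1.21 Å at the end. The sum of the three bond angles at N4 is 360° at the start, about 335° in the transition structure and 353° at the end. The dihedral angle O9-C6-N4-H4 is about 180° at the start, 51° in the transition state and about -5° at the end. At the start the dihedral angle O9-C6-N4-C1 is about 5°, at the transition state -76°, at the end about -155°. At the saddle point C1 and H4 straddle the carbonyl plane and lean toward O9. Just one of the two paths over the top was calculated. At the transition state the distance H4···O7 measures 3.7 Å; it is 2.1 Å at the start and 3.3 Å at the end. The group joined through C1-N4 turns as well. The departure from flat about C1-N4 is about 0° at the start, about 30° at the saddle and about 45° at the end. At the saddle point the departure from flat about C6-C8 comes to about 0°; it is about 5° at the start and about 30° at the end. OrbMol v2 imitates ωB97M-V/def2-TZVPD.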